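A nitro-bearing benzene ring, a phenyl ring and one hydrogen sit on the reacting atoms of the step `O=[N+]([O-])c1cc[c:1]([O:9]/[CH:6]=[N:3]/c2ccccc2)cc1>>O=[N+]([O-])c1cc[c:1]([N:3](c2ccccc2)[CH:6]=[O:9])cc1`. The step drawn here, read from left to right, is a Chapman rearrangement. The reactant `O=[N+]([O-])c1cc[c:1]([O:9]/[CH:6]=[N:3]/c2ccccc2)cc1` is built on a chain of four atoms, C1, O9, C6 and N3, in that order. C1 is a carbon of a benzene ring, and the ring carbon opposite it carries a nitro group; the two ring carbons next to C1 each carry a hydrogen. The formal charges of the molecule stand on that nitro group alone, a positive one on its nitrogen and a negative one on one of its oxygens, and the reacting atoms carry none. O9 has two single bonds, one to C1 and one to C6. C6 bears the one hydrogen of the chain, and a double bond joins it to N3. N3 carries a plain phenyl ring, with no substituent on it, and no hydrogen. Reactant and product contain the same atoms. Four bonds change. C1-N3 forms and C1-O9 breaks, so C1 exchanges an oxygen neighbour for a nitrogen neighbour. O9-C6 rises to a double bond and C6-N3 drops to a single bond. C6 stays bonded to O9 and to N3 and keeps its hydrogen; the nitro group and the phenyl ring take part in none of the four changes. The product `[O:9]=[CH:6][N:3](c1ccccc1)[c:1]1ccc([N+](=O)[O-])cc1` is a formamide: N3 now bears three carbons through single bonds, namely C1, C6 and a ring carbon of the phenyl group, and O9 is the carbonyl oxygen of a formyl group, bonded to C6 alone. Counted from the reactant at its lowest located minimum; in this class one molecule passes through the saddle point; all at B3LYP-D3(BJ)/def2-SVP in the gas phase, the geometries and harmonic frequencies too. Vibrations keep half a quantum each even at absolute zero: the zero-point energy; its change on the way to the saddle point goes into the barrier. 40.7 kcal/mol in electronic energy, 39.3 kcal/mol with zero-point energy: a correction of -1.4 kcal/mol. 127 reactions counted for the class: a median correction of -1.7 kcal/mol, four in five between -1.9 kcal/mol and -1.4 kcal/mol. Among these reactions a correction of -1.7 kcal/mol brought the electronic barrier to the one with zero-point energy, within a margin of 0.3 kcal/mol, in at least four cases in five. Here: 39.0 kcal/mol with the median correction, 39.3 kcal/mol by the calculation: 0.3 kcal/mol apart, inside the margin.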